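`C[N+:7](C)([O-:2])[CH2:1]/[CH:9]=[CH:4]/c1cccc(F)c1>>C[N:7](C)[O:2][C@@H:4](c1cccc(F)c1)[CH:9]=[CH2:1]`

`CC(C)(C)/[CH:4]=[CH:9]/[CH2:1][N+:7](C)(C)[O-:2]>>CC(C)(C)[C@H:4]([CH:9]=[CH2:1])[O:2][N:7](C)C`

One class holds both reactions shown: taken from left to right as drawn, either one is a [2,3]-Meisenheimer rearrangement of an allylic amine oxide.

Both the 3-fluorophenyl member and the tert-butyl member share one frame of labelled atoms: N7, O2, C1, C9 and C4. On the left-hand side of each stands an overall neutral molecule with two formal charges, positive on N7 and negative on O2. There N7 bears two methyl groups and is joined to O2 and to the methylene carbon C1; C1 is joined to C9, which is double-bonded to C4. On the right-hand side of each stands a molecule with no formal charges, in which C4 is a stereocentre bearing O2 and a vinyl unit made of C9 and the terminal methylene C1. For both members, C4-O2 forms and C1-N7 breaks, while C9-C1 rises to a double bond and C4-C9 drops to a single bond. The one changed group is the substituent on C4: a 3-fluorophenyl ring in the 3-fluorophenyl member, a tert-butyl group in the tert-butyl member. On each side of the reaction this group sits directly on C4, an atom whose bonds change. The fluorine lies further off, on the ring position meta to the carbon attached to C4.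

One definition serves both members: right-hand side less left-hand side, taken between the reactant and the product, each at its lowest located minimum; reaction energies are ranked with their signs, the more negative being the lower, and not ranked at 1.0 kcal/mol or less apart; the four reaction energies are electronic energies, computed at B3LYP-D3(BJ)/def2-SVP; the structures of reactants and products were optimised once, in the gas phase, and both media use them.

Taken in the gas phase, the reaction energy is -12.6 kcal/mol in the 3-fluorophenyl member's case and -16.0 kcal/mol in the tert-butyl member's: a difference of 3.4 kcal/mol, and the tert-butyl member lies lower.

In a conductor-like polarizable continuum model of toluene the 3-fluorophenyl member shows a reaction energy of -8.6 kcal/mol, the tert-butyl member one of -11.7 kcal/mol: the tert-butyl member is lower in reaction energy by 3.1 kcal/mol.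

The tert-butyl member's reaction energy less the 3-fluorophenyl member's equals the energy of an exchange on paper, in which the tert-butyl member's reaction runs forwards and the 3-fluorophenyl member's backwards.

The 3-fluorophenyl member's reaction energy shifts by +4.0 kcal/mol between the gas phase and the conductor-like model of toluene; the tert-butyl member's shifts by +4.3 kcal/mol; the difference was -3.4 kcal/mol and becomes -3.1 kcal/mol: a change of 0.3 kcal/mol.

In this class, where 40 pairs of 31 reactions are counted, the median shift of a reaction energy is 4.0 kcal/mol in size, the median change of a difference 0.4 kcal/mol; eight in ten differences change by 0.6 kcal/mol or less; for the 22 pairs that can be ranked in the gas phase, the ranking in the conductor-like model of toluene is the same in 20, reversed in none and too close to call in 2; that count includes this pair.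

On a further pair from this class, the difference in the gas phase is kept as the estimate in the conductor-like model of toluene, with 0.6 kcal/mol either way covering eight cases out of ten; the ranking is kept in 20 of 22 ranked pairs; for a single reaction energy the median shift is 4.0 kcal/mol, two times the difference's 0.4 kcal/mol or more; whether the continuum model is right in itself, these counts do not say.

This pair: a change of 0.3 kcal/mol in the difference, within the 0.6 kcal/mol that covers eight pairs in ten; in the gas phase as in the conductor-like model of toluene, the lower reaction energy belongs to the tert-butyl member.

How often such an estimate holds was counted on some computed cases of the class; for further cases it may hold less often.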